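Looking at `C[S@@:3]([CH2:7][CH3:4])=[N:9]C(=O)OC1CCC1>>[CH2:4]=[CH2:7].C[S:3][NH:9]C(=O)OC1CCC1`, the forecaster thought that N9 would serve as an internal base for H4. As drawn, from left to right, this step is a syn elimination of a sulfilimine over five centres, the nitrogen taking the beta hydrogen, giving an alkene and a sulfenamide.

Reading the drawing for myself: S3 carries a methyl group and an ethyl chain, and it is double-bonded to N9. In that chain C7 sits on sulfur and C4 is the terminal carbon, which holds H4. N9 carries the carbamate group, and the ester oxygen of that group leads on to a cyclobutyl ring of four carbons. H4-N9 forms, H4-C4 and C7-S3 break, S3-N9 drops to a single bond, and C4-C7 rises to a double bond. What leaves is the alkene `C=C`, and what stays behind is the sulfenamide `CSNC(=O)OC1CCC1`.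

Now the forecaster's line of thought, kept short. The forecaster reasoned that the carbamate group would draw density off N9 into its carbonyl, and that this should lower the basicity of N9 and push the barrier up. The forecaster reasoned that nitrogen should still accept a hydrogen better than an oxygen base would. The forecaster judged the carbon-sulfur bond to be fairly weak and long, which should help too. The ethyl group should offer only unactivated primary hydrogens, so no extra lowering would come from there. The forecaster judged the methyl on sulfur and the cyclobutyl ester to be spectators. The forecaster concluded that these opposing pulls should settle on one moderate value for the barrier. For the geometry, the forecaster pictured H4 between C4 and N9 with C7-S3 clearly stretched. The forecaster concluded that these two distances should describe a transition state that is neither early nor late but central.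

Time to go through the calculation, energies to begin with. For all of these, unless the sentence names something else, read every energy as electronic energy at ωB97M-V/def2-TZVP on geometries from B3LYP-D3(BJ)/def2-SVP in the gas phase and every barrier as measured from the reactant at its lowest located minimum.

How high is the climb from `CC[S@](C)=NC(=O)OC1CCC1`? The calculation gives a barrier of 36.0 kcal/mol at ωB97M-V/def2-TZVP//B3LYP-D3(BJ)/def2-SVP in the gas phase, in electronic energy, above the reactant at its lowest located minimum. The blind forecast of 27.0 kcal/mol for the barrier in electronic energy above the reactant at its lowest located minimum at ωB97M-V/def2-TZVP//B3LYP-D3(BJ)/def2-SVP in the gas phase turned out 9.0 kcal/mol too low.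

For the step as a whole, the two sides differ by a 3.1 kcal/mol reaction energy at ωB97M-V/def2-TZVP//B3LYP-D3(BJ)/def2-SVP in the gas phase, in electronic energy, between the separate, relaxed molecules of the two sides.

Next question: where do the atoms stand at the saddle point? Take the bond that the hydrogen leaves, where the optimised path has H4-C4 at 1.10 Å at the reactant end of the path and H4-C4 at 1.29 Å at the transition state. The forecast of 1.35 Å for H4-C4 turned out 0.06 Å too long, which counts as a hit.

Over on the sulfur side, the path shows C7-S3 at 1.86 Å at the reactant end of the path and C7-S3 at 2.37 Å at the transition state. The forecast of 2.25 Å for C7-S3 turned out 0.12 Å too short, which counts as a hit.

The hydrogen's new partner appears with H4-N9 at 1.42 Å, and the path ends with H4-N9 at 1.02 Å at the product end of the path.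

Lengths alone leave my notes incomplete, so bond orders and charges come next. Here charges are IAO charges and bond orders are Wiberg bond orders in the IAO basis, at B3LYP-D3(BJ)/def2-SVP.

The new bond to nitrogen carries an H4-N9 bond order of 0.36 at the transition state. The bond order of C7-S3 at the transition state, 0.46, is smaller than that of H4-C4, 0.54. Between the two carbons the computed structure has a C4-C7 bond order of 1.36 at the transition state.

For the charges I want each atom at both points of the path. On sulfur the calculation pairs S3 with a charge of 0.88 e at the reactant end of the path with S3 with a charge of 0.55 e at the transition state. On nitrogen the pair is N9 with a charge of -0.71 e at the reactant end of the path and N9 with a charge of -0.57 e at the transition state. At the carbon leaving sulfur it is C7 with a charge of -0.35 e at the reactant end of the path and C7 with a charge of -0.24 e at the transition state.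

How far has each bond come by the saddle point? H4-N9 has made 41% of its change in bond order. H4-C4 has made 44% of its change in bond order. C7-S3 has made 48% of its change in bond order. At the transition state, H4-C4 and H4-N9 are about equally far along, and at the transition state, C7-S3 and H4-C4 are about equally far along. Along the path H4-C4 and H4-N9 change together, and the path has a single stage. The computed structure also has a synchronicity of 0.96 at the transition state. On average the three forming and breaking bonds stand at 44% of their change in bond order at the transition state.

The blind forecast that the transition state would be central holds: the saddle point is central.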